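In `C=C(C)[CH2:2][OH:1]` the carbon C2 carries the hydroxyl oxygen O1 and the hydrogen H2, and O1 carries the hydrogen H1; next to C2 stands a carbon that bears a methyl group and a methylene end. In `[H]/[N:5]=[N:4]\C` two nitrogens are joined by a double bond: N4 bears a methyl group and N5 bears a hydrogen. Both hydrogens that move start on the alcohol, H2 on carbon and H1 on oxygen. H2 goes to N4, the nitrogen with the methyl group, and H1 goes to N5. In the same step N4-H2 and N5-H1 form, H2-C2 and H1-O1 break, C2-O1 rises to a double bond and N4-N5 drops to a single bond, which gives `C=C(C)[CH:2]=[O:1]` and `C[NH:4][NH2:5]`. At the saddle point the reacting atoms N4, N5, H1, O1, C2 and H2 form a ring of six atoms. This saddle point and the minima on both sides were optimised at B3LYP-D3(BJ)/def2-SVP; each other level named below is a single point on those structures.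

How high does the saddle point stand above the two reactants? What energy separates the two sides of the step? And how far do these numbers differ from level to level? Throughout, energies are given in electronic energy at B3LYP-D3(BJ)/def2-SVP in the gas phase, unless something else is named, and a barrier is counted from the separated molecules. The calculation gives a barrier in electronic energy above the separated molecules at B3LYP-D3(BJ)/def2-SVP in the gas phase that comes to 18.5 kcal/mol. The step itself comes with a -14.4 kcal/mol reaction energy in electronic energy between the separate, relaxed molecules of the two sides at B3LYP-D3(BJ)/def2-SVP in the gas phase.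

The next level shares its basis set with the level of the optimisation. This single point yields a barrier in electronic energy above the separated molecules at B3LYP/def2-SVP//B3LYP-D3(BJ)/def2-SVP in the gas phase that comes to 22.9 kcal/mol. For the step it returns a -14.6 kcal/mol reaction energy in electronic energy between the separate, relaxed molecules of the two sides at B3LYP/def2-SVP//B3LYP-D3(BJ)/def2-SVP in the gas phase. At B3LYP-D3(BJ)/def2-SVP, in electronic energy, the D3(BJ) dispersion term lowers the barrier, counted from the separated molecules, by 4.4 kcal/mol.

Two levels remain, and both leave the functional and the basis set of the optimisation behind. The first of them comes next. Here the saddle point comes out with a barrier in electronic energy above the separated molecules at M06-2X/def2-TZVP//B3LYP-D3(BJ)/def2-SVP in the gas phase that comes to 31.5 kcal/mol. The two sides of the step are then separated by a -11.8 kcal/mol reaction energy in electronic energy between the separate, relaxed molecules of the two sides at M06-2X/def2-TZVP//B3LYP-D3(BJ)/def2-SVP in the gas phase. Going from B3LYP-D3(BJ)/def2-SVP to M06-2X/def2-TZVP//B3LYP-D3(BJ)/def2-SVP, in electronic energy in the gas phase, raises the barrier, counted from the separated molecules, by 13.0 kcal/mol.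

The remaining level comes last. Its single point on the saddle point leads to a barrier in electronic energy above the separated molecules at ωB97M-V/def2-TZVP//B3LYP-D3(BJ)/def2-SVP in the gas phase that comes to 32.3 kcal/mol. For the step as a whole there is a -12.2 kcal/mol reaction energy in electronic energy between the separate, relaxed molecules of the two sides at ωB97M-V/def2-TZVP//B3LYP-D3(BJ)/def2-SVP in the gas phase. Going from B3LYP-D3(BJ)/def2-SVP to ωB97M-V/def2-TZVP//B3LYP-D3(BJ)/def2-SVP, in electronic energy in the gas phase, raises the barrier, counted from the separated molecules, by 13.8 kcal/mol.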